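At the reactant end of the path every bond still stands as drawn, and the molecule is the diene `CC1=C(c2ccc(F)cc2)CC=CC1`. With labels on the reacting atoms, the whole step is `C[C:7]1=[C:6](c2ccc(F)cc2)[CH2:10][CH:1]=[CH:2][CH2:9]1>>C[c:7]1[c:6](-c2ccc(F)cc2)[cH:10][cH:1][cH:2][cH:9]1.[H][H]`. As drawn, from left to right, this step is a loss of dihydrogen from a cyclohexa-1,4-diene to an arene.

I read this reactant the way I read any substrate: walk round the ring and note what sits where. The ring has six carbons, in the order C7, C6, C10, C1, C2, C9, and back to C7. Two of its bonds are drawn double, C6-C7 and C2-C1. Between these double bonds stand two methylene carbons, C10 and C9, with two ring atoms between them on either side. Each methylene carbon carries two hydrogens, and I name one on each after its carbon: H10 on C10 and H9 on C9.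

Now the groups. C7 carries a methyl group. C6 carries a para-fluorophenyl group, and the fluorine stands on that outer ring, para to the link with C6. C1 and C2 each carry one hydrogen and nothing else. So C10 has the aryl-bearing C6 as one neighbour and the plain C1 as the other, while C9 has the methyl-bearing C7 on one side and the plain C2 on the other.

Three bonds are made or broken in this step. The H10-C10 bond breaks and the C9-H9 bond breaks. The new bond is H10-H9, between two hydrogens that start out on separate carbons, and it leaves the ring as the dihydrogen `[H][H]`. No carbon-carbon bond is made or broken, and the ring stays closed.

The rest of the change is inside the ring. C10-C6, C10-C1, C7-C9 and C9-C2 are single bonds in the diene, and each gains double-bond character. C6-C7 and C2-C1 are drawn double in the diene and end as ring bonds of the arene `C[c:7]1[cH:9][cH:2][cH:1][cH:10][c:6]1-c1ccc(F)cc1`. The methyl group stays on C7 and the para-fluorophenyl group stays on C6, and C10 and C9 each keep one hydrogen.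

How high is the climb, and how far have the three bonds come at the top of it?

At B3LYP-D3(BJ)/def2-SVP in the gas phase: electronic energies, counted from the minimum at the reactant end of the path; a bond's progress is the share made of its change in Wiberg bond order between the path's two ends. 45.3 kcal/mol up to the saddle point, -2.6 kcal/mol from end to end of the path. The saddle point has H10-H9 at 1.03 Å (bond order 0.43), H10-C10 at 1.50 Å (bond order 0.46) and C9-H9 at 1.50 Å (bond order 0.46). 48%: so far, on the mean, the three forming and breaking bonds have come at the saddle point; over 45 steps of the class, computed alike, the median is 47%, and the middle eight tenths run from 46% to 48%: this step lies at the upper edge of that span, within a point of its end. Cut in two at their median reaction energy, -3.4 kcal/mol, these steps part so: the more downhill half has its saddle points at a median of 46%, the other half at 48%: in this class the bonds have come less far at the saddle points of the more downhill steps; this step is of the less downhill half. Its class beside two others computed alike, in the order of their median reaction energies; each gives that median and the median of how far the bonds have come at the saddle points: a 1,3-dipolar cycloaddition of a nitrone to an alkyne, 223 steps: -43.3 kcal/mol, 31%; a transfer of two hydrogens from an amine borane to a carbonyl group, 97 steps: -15.3 kcal/mol, 38%; this step's class, 45 steps: -3.4 kcal/mol, 47%. Eight of ten or more of the steps of this step's class keep within one point of its median; allow for as much on a next step of the class; less far the more downhill that next step is.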